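`CC(C)(C)[N+:8](=[CH2:3])[O-:5].N#C/[CH:1]=[CH:7]\C#N`

A tert-butyl group sits on N8 and one cyano group sits on each of C1 and C7 in `CC(C)(C)[N+:8](=[CH2:3])[O-:5].N#C/[CH:1]=[CH:7]\C#N>>CC(C)(C)[N:8]1[CH2:3][C@H:1](C#N)[C@H:7](C#N)[O:5]1`. C3 is a methylene end, joined to N8 by a double bond, and O5 on N8 carries the formal negative charge, while N8 carries the formal positive charge. As drawn, from left to right, this step is a 1,3-dipolar cycloaddition of a nitrone to an alkene. Partner A is `[CH2:3]=[N+:8]([O-:5])C(C)(C)C`, which bears C3, O5 and N8, and partner B is `N#C/[CH:1]=[CH:7]\C#N`, which bears C1 and C7.

Which bonds have to change? Two bonds form, C3-C1 and O5-C7, and these close a ring through N8, C3, C1, C7 and O5. C3-N8 drops to a single bond. C1-C7 drops to a single bond as well.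

What could be foreseen from the structures alone? The forecaster reasoned that the two cyano groups would strongly lower the acceptor orbital of the alkene. It expected the filled orbital of partner A to donate into that acceptor orbital. The forecaster mistakenly thought that C3 would carry the larger coefficient of the filled orbital; in a nitrone it is the oxygen that does. The forecaster argued that the small, electronegative oxygen would form its bond late. C3-C1 should therefore be the shorter of the two forming bonds at the transition state, and it should also be the further advanced. The forecaster judged that the activated alkene should bring the barrier within moderate reach.

How long are the forming bonds at the transition state? The optimised structure has 2.06 Å for C3-C1 and 2.02 Å for O5-C7 at the transition state. On the carbon-carbon distance, the forecast of 2.15 Å for C3-C1 is 0.09 Å longer than the calculated value and counts as a hit. The forecast of 2.35 Å for O5-C7 is 0.33 Å longer than the calculated value. The finished ring has a C3-C1 distance of 1.56 Å at the product end of the path and an O5-C7 distance of 1.40 Å.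

How far has each bond come by then? Here by bond order is meant the Wiberg bond order in the IAO basis, by charge the IAO charge, at B3LYP-D3(BJ)/def2-SVP. In these terms, C3-C1 has covered 48% of the way to its product bond order at the transition state, and O5-C7 has covered 41% of the way to its product bond order. The blind forecast that C3-C1 would be further along than O5-C7 at the transition state has the numbers leaning in its favour: they put C3-C1 ahead, though not by enough on every measure for a firm call. Among the bonds that give way, the transition state shows a bond order of 1.33 for C3-N8 at the transition state, a bond order of 1.30 for C1-C7 and a bond order of 1.22 for N8-O5.

Where does this point lie on the path? The structure has a synchronicity of 0.91 at the transition state. The transition state is central, and the path runs in one stage.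

How high is the barrier? For the energies, the setting, unless another is named: electronic energy, ωB97M-V/def2-TZVP//B3LYP-D3(BJ)/def2-SVP, the gas phase, with a barrier measured from the separated molecules. The calculation arrives at a 6.7 kcal/mol barrier in electronic energy above the separated molecules at ωB97M-V/def2-TZVP//B3LYP-D3(BJ)/def2-SVP in the gas phase. The blind forecast of 13.0 kcal/mol for the barrier in electronic energy above the separated molecules at ωB97M-V/def2-TZVP//B3LYP-D3(BJ)/def2-SVP in the gas phase lies 6.3 kcal/mol over the calculated value.

What does it cost to bend each partner into shape? The 15.7 kcal/mol of electronic energy to distort partner A, the 13.7 kcal/mol of electronic energy to distort partner B and the electronic interaction energy of -26.5 kcal/mol between them add up to the barrier of 2.9 kcal/mol in electronic energy above the separated molecules at B3LYP-D3(BJ)/def2-SVP in the gas phase.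

Where does the step end? The closed ring stands at a reaction energy that comes to -30.8 kcal/mol in electronic energy between the separate, relaxed molecules of the two sides at ωB97M-V/def2-TZVP//B3LYP-D3(BJ)/def2-SVP in the gas phase.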